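`CO[c:5]1o[cH:8][cH:9][cH:7]1.FC(F)[CH:3]=[O:6]`

Let us start with the ring of six atoms in which the bonds change: C5, C7, C9 and C8 come from the five-membered ring of `COc1ccco1`, and C3 and O6 come from the carbonyl group of `O=CC(F)F`. We draw the whole step on the board as `CO[c:5]1o[cH:8][cH:9][cH:7]1.FC(F)[CH:3]=[O:6]>>CO[C@:5]12O[C@H:8]([CH:9]=[CH:7]1)[O:6][C@H:3]2C(F)F`. Two bonds form, C5-C3 and C8-O6. C7-C9 rises to a double bond, while C5-C7, C9-C8 and C3-O6 each drop to a single bond.

Now the one change. The drawing carries a methoxy group on C5. The partner reaction starts from `CCc1ccco1`, with an ethyl group on that same carbon, and everything else stays as it was. The varied group therefore sits directly on an atom that takes on a new bond. The atom attached to the ring is oxygen in one member and carbon in the other.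

Let us put the open questions up on the board. What does this swap do to the height of the barrier? What happens at the transition state on the two carbons that meet in C5-C3? And does the opposite end of the ring, at C8-O6, take any notice?

The barrier comes to us with a convention. Unless something else is named, an energy here is an electronic energy at ωB97M-V/def2-TZVP on geometries from B3LYP-D3(BJ)/def2-SVP in the gas phase and a barrier is counted from the separated molecules. With that settled, from the ethyl member to the methoxy member the barrier in electronic energy above the separated molecules at ωB97M-V/def2-TZVP//B3LYP-D3(BJ)/def2-SVP in the gas phase goes up by 1.5 kcal/mol, from 18.6 kcal/mol to 20.1 kcal/mol.

We turn to the two transition states, one beside the other. By bond order is meant the Wiberg bond order in the IAO basis, by charge the IAO charge, at B3LYP-D3(BJ)/def2-SVP. Where on the path does the saddle point stand? The transition state is central in both members.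

We take C5-C3 now, the new bond at the carbon that carries the group. What charge sits on each of its two ends? At the substituted carbon, the charge on C5 at the transition state of the methoxy member, 0.35 e, is more positive than that at the transition state of the ethyl member, 0.17 e. At the other end of that bond, the charge on C3 at the transition state of the methoxy member, 0.06 e, is more negative than that at the transition state of the ethyl member, 0.09 e.

Then comes C8-O6, across the ring from the group. How far has each new bond come in the two members, and what charge do C8 and O6 carry? The two members are about the same in the share of its change in bond order that C5-C3 has made, the share of its change in bond order that C8-O6 has made, the charge on C8 and the charge on O6, all at the transition state.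

Where does each member end up once both bonds have closed? In either product, C5 has four single bonds and keeps its group. The reaction energy in electronic energy between the separate, relaxed molecules of the two sides at ωB97M-V/def2-TZVP//B3LYP-D3(BJ)/def2-SVP in the gas phase for the ethyl member, -5.5 kcal/mol, is higher than that for the methoxy member, -6.7 kcal/mol.

We take one last look at the two barriers, this time with the method that gave the geometries: the barrier in electronic energy above the separated molecules at B3LYP-D3(BJ)/def2-SVP in the gas phase for the ethyl member, 16.1 kcal/mol, and that for the methoxy member, 17.0 kcal/mol, are about the same. The members are compared by their exo transition states, and the endo ones are left out.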